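Start with what sits on the reacting atoms in `O=[N+]([O-])c1cccc(/[CH:9]=[CH:1]/[CH2:5][O:8][CH:7]=[CH2:4])c1>>O=[N+]([O-])c1cccc([C@H:9]([CH2:4][CH:7]=[O:8])[CH:1]=[CH2:5])c1`. C9 carries the nitrophenyl ring and is joined by a double bond to C1. C5 is a methylene end that ties C1 to the ether oxygen O8. O8 also carries the vinyl group, C7 and C4. In the product, C9 bears the ring, the new vinyl group and the C4 methylene, and C7 is an aldehyde carbon.

As drawn, from left to right, this step is a Claisen-type [3,3]-sigmatropic rearrangement of an allyl vinyl or allyl aryl ether, sulfide or amine.

C4-C9 forms and O8-C5 breaks in the same step. C7-O8 rises to a double bond and C5-C1 rises to a double bond, while C4-C7 drops to a single bond and C1-C9 drops to a single bond. At the saddle point the reacting atoms form a ring of six atoms in a chair shape.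

The forecaster expected the aryl group on C9 to burden the forming bond somewhat. It reasoned that the ring could still spread partial radical or charge character at C9. The forecaster judged the remote nitro group to have little direct effect on the saddle point. It also reasoned that the product would lose the conjugation between the ring and the double bond, and that the reaction would be less downhill for that loss. It still expected a clearly downhill step, because a carbon-oxygen double bond would replace a carbon-carbon double bond and a strong carbon-carbon single bond would replace a weaker carbon-oxygen single bond.

One saddle point can be quoted as several barriers, all of them correct. The level is ωB97M-V/def2-TZVP//B3LYP-D3(BJ)/def2-SVP in the gas phase, the energies are given in electronic energy and a barrier is counted from the reactant at its lowest located minimum, unless something else is named. The step has to clear a 34.2 kcal/mol barrier in electronic energy above the reactant at its lowest located minimum at ωB97M-V/def2-TZVP//B3LYP-D3(BJ)/def2-SVP in the gas phase. The blind forecast of 31.0 kcal/mol for the barrier in electronic energy above the reactant at its lowest located minimum at ωB97M-V/def2-TZVP//B3LYP-D3(BJ)/def2-SVP in the gas phase was 3.2 kcal/mol too low.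

Now go through the other kinds of energy, one at a time. Next in line stands a 32.8 kcal/mol barrier in electronic energy with zero-point energy above the reactant at its lowest located minimum at ωB97M-V/def2-TZVP//B3LYP-D3(BJ)/def2-SVP in the gas phase. Then comes a 32.3 kcal/mol barrier in enthalpy above the reactant at its lowest located minimum at ωB97M-V/def2-TZVP//B3LYP-D3(BJ)/def2-SVP in the gas phase. The list goes on with a 34.1 kcal/mol barrier in free energy (harmonic, 1 atm) above the reactant at its lowest located minimum at ωB97M-V/def2-TZVP//B3LYP-D3(BJ)/def2-SVP in the gas phase. A different handling of the low modes yields a 33.6 kcal/mol barrier in free energy (low modes after Grimme, 1 atm) above the reactant at its lowest located minimum at ωB97M-V/def2-TZVP//B3LYP-D3(BJ)/def2-SVP in the gas phase.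

The standard state of a free energy for a dissolved species is the fixed reference concentration at which every species is counted. On that footing the saddle point stands at a 34.1 kcal/mol barrier in free energy (harmonic, 1 M) above the reactant at its lowest located minimum at ωB97M-V/def2-TZVP//B3LYP-D3(BJ)/def2-SVP in the gas phase and at a 33.6 kcal/mol barrier in free energy (low modes after Grimme, 1 M) above the reactant at its lowest located minimum at ωB97M-V/def2-TZVP//B3LYP-D3(BJ)/def2-SVP in the gas phase.

The count can also start elsewhere: the path has a minimum of its own at its reactant end. Counted from there, the step needs a 31.9 kcal/mol barrier in electronic energy above the minimum at the reactant end of the path at ωB97M-V/def2-TZVP//B3LYP-D3(BJ)/def2-SVP in the gas phase.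

That leaves where the step leads. The step ends in a -14.4 kcal/mol reaction energy in electronic energy between the minima at the two ends of the path at ωB97M-V/def2-TZVP//B3LYP-D3(BJ)/def2-SVP in the gas phase. Its companion is a -14.6 kcal/mol reaction energy in electronic energy between the reactant and the product, each at its lowest located minimum at ωB97M-V/def2-TZVP//B3LYP-D3(BJ)/def2-SVP in the gas phase. The calculation also has a -11.8 kcal/mol reaction energy in electronic energy between the minima at the two ends of the path at B3LYP-D3(BJ)/def2-SVP in the gas phase. The blind forecast of -14.0 kcal/mol for the reaction energy in electronic energy between the reactant and the product, each at its lowest located minimum at ωB97M-V/def2-TZVP//B3LYP-D3(BJ)/def2-SVP in the gas phase was 0.6 kcal/mol too high, which counts as a hit.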